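`COc1ccc(/[C:1](C)=[S+:2]/[O-:8])cc1.FC(F)(F)[C:4]#[CH:7]>>COc1ccc([C@:1]2(C)[S:2][O:8][C:4](C(F)(F)F)=[CH:7]2)cc1`

`C/[C:1](c1ccc([N+](=O)[O-])cc1)=[S+:2]\[O-:8].FC(F)(F)[C:4]#[CH:7]>>C[C@@:1]1(c2ccc([N+](=O)[O-])cc2)[S:2][O:8][C:4](C(F)(F)F)=[CH:7]1`

The two reactions drawn here belong to one class: read from left to right, each is a 1,3-dipolar cycloaddition of a sulfine (a thiocarbonyl oxide) to an alkyne.

The alkyne is the same in the 4-methoxyphenyl member and the 4-nitrophenyl member: a terminal alkyne with a trifluoromethyl group on C4 and a hydrogen on C7. The core of the other partner is the same as well. C1 carries a methyl group and a benzene ring and is double-bonded to S2, and S2 carries O8, with a formal plus charge on S2 and a formal minus charge on O8. These three atoms are the sulfine unit that adds across the alkyne. Two bonds form in both members: C1-C7 joins the sulfine carbon to the alkyne carbon that bears the hydrogen, and O8-C4 joins the oxygen to the alkyne carbon that bears the trifluoromethyl group. C1-S2 drops to a single bond. C4 and C7, triply bonded in the alkyne, are doubly bonded in the product.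

The one change sits on the benzene ring attached to C1: a methoxy group in the 4-methoxyphenyl member, a nitro group in the 4-nitrophenyl member. It stands para to the ring carbon bonded to C1, three ring bonds from that carbon, and is neither on a reacting atom nor next to one.

Each product is a five-membered ring of C1, S2, O8, C4 and C7, with S2 bonded to both C1 and O8. C1 is now a ring carbon with four single bonds, and it keeps its methyl group and its substituted benzene ring.

The kind of energy and the medium stay the same throughout: electronic energy, in the gas phase; gaps of 1.0 kcal/mol or less are left uncalled; both levels use one set of geometries, optimised at B3LYP-D3(BJ)/def2-SVP; the zero of both barriers is the separated molecules.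

At M06-2X/def2-TZVP the calculation gives 19.4 kcal/mol for the 4-methoxyphenyl member and 20.9 kcal/mol for the 4-nitrophenyl member; the 4-methoxyphenyl member's is the lower by 1.5 kcal/mol.

The 4-methoxyphenyl member's barrier stands at 18.5 kcal/mol and the 4-nitrophenyl member's at 20.0 kcal/mol at ωB97M-V/def2-TZVP; between the two lies a gap of 1.5 kcal/mol, the 4-methoxyphenyl member being the lower.

Set against M06-2X/def2-TZVP, ωB97M-V/def2-TZVP moves the 4-methoxyphenyl member's barrier by -0.9 kcal/mol and the 4-nitrophenyl member's by -0.9 kcal/mol; the gap, the 4-nitrophenyl member's barrier less the 4-methoxyphenyl member's, stays at +1.5 kcal/mol: unchanged to the tenth.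

Across 585 counted pairs of 474 reactions in this class, a gap moves by 0.2 kcal/mol in the median where a barrier moves by 0.6 kcal/mol (sizes alone), and by 0.5 kcal/mol or less in eight pairs of ten; among the 272 pairs with a called gap at M06-2X/def2-TZVP the order is the same at ωB97M-V/def2-TZVP for 263, the other way round for none and too close to call for 9; this pair is one of those counted.

With a further pair of the class in view, the gap at ωB97M-V/def2-TZVP is usually found within 0.5 kcal/mol of the gap at M06-2X/def2-TZVP; against a gap's 0.2 kcal/mol, a barrier's own median move is 0.6 kcal/mol: twice as much or more; none of these numbers says how accurate either level is.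

The gap of this pair moves by 0.0 kcal/mol, which lies within the 0.5 kcal/mol that covers eight cases of ten; the 4-methoxyphenyl member has the lower barrier at M06-2X/def2-TZVP and at ωB97M-V/def2-TZVP alike: the order holds.

How often such an estimate holds was counted on some computed cases of the class; for further cases it may hold less often.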